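`CC[C:1](C)=[C:2]=O.FC(F)[CH:9]=[O:4]>>CC[C@@:1]1(C)[C:2](=O)[O:4][C@@H:9]1C(F)F`

`CO[C:1](C)=[C:2]=O.FC(F)[CH:9]=[O:4]>>CO[C@@:1]1(C)[C:2](=O)[O:4][C@@H:9]1C(F)F`

Each of the two reactions drawn here, read from left to right, is a [2+2] cycloaddition of a ketene with a carbonyl compound to a beta-lactone.

One group separates the two reactions: the ethyl member has an ethyl group on C1 of the ketene, and the methoxy member has a methoxy group there. In the ethyl member this group is joined to C1 through carbon; in the methoxy member it is joined through oxygen. C1 is itself a reacting atom, one that gains a bond in both reactions. It bears a methyl group in both ketenes and is doubly bonded to C2, which is in turn doubly bonded to the ketene oxygen. The partner in both reactions is difluoroacetaldehyde, whose carbonyl carbon C9 bears a hydrogen and a difluoromethyl group and is doubly bonded to O4. Two bonds form in each reaction: C1-C9 and C2-O4. C1-C2 drops to a single bond, C9-O4 drops to a single bond, and no bond breaks as drawn. Each product is a lactone with a four-membered ring. Its ring runs through C1, C2, O4 and C9. In the product, C2 carries the carbonyl oxygen, C1 carries the methyl group and the varied group, and C9 carries the hydrogen and the difluoromethyl group.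

The barriers are told in electronic energy, in the gas phase; gaps of 1.0 kcal/mol or less are left uncalled; one set of geometries, from B3LYP-D3(BJ)/def2-SVP, serves both levels; both members' barriers are counted from the separated molecules.

The ethyl member comes to a barrier of 25.1 kcal/mol at B3LYP/def2-SVP, the methoxy member to one of 15.7 kcal/mol: the two lie 9.4 kcal/mol apart, and the methoxy member has the lower barrier.

The barriers at B3LYP-D3(BJ)/def2-SVP are 18.3 kcal/mol for the ethyl member and 8.7 kcal/mol for the methoxy member; the gap is 9.6 kcal/mol, and the lower barrier is the methoxy member's.

The ethyl member's barrier moves by -6.8 kcal/mol from B3LYP/def2-SVP to B3LYP-D3(BJ)/def2-SVP, the methoxy member's by -7.0 kcal/mol; the gap, the methoxy member's barrier less the ethyl member's, goes from -9.4 kcal/mol to -9.6 kcal/mol: a move of 0.2 kcal/mol.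

Taking the counted pairs of the class together, 461 pairs of 357 reactions, a barrier's move has a median size of 5.6 kcal/mol, a gap's move one of 0.7 kcal/mol, and eight of ten gaps move by no more than 1.4 kcal/mol; counted over the 356 pairs whose gap is called at B3LYP/def2-SVP: the same order at B3LYP-D3(BJ)/def2-SVP in 318, the other order in 1, too close to call in 37; this pair is one of those counted.

When a further pair of the class is taken up, the gap at B3LYP/def2-SVP stands for the gap at B3LYP-D3(BJ)/def2-SVP, give or take 1.4 kcal/mol in eight cases of ten; the barriers themselves move at least twice as far: 5.6 kcal/mol in the median against 0.7 kcal/mol; what is counted is how the change of level carries through a pair, not the error of either level.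

For this pair the gap's move is 0.2 kcal/mol: within the 1.4 kcal/mol of eight in ten; and the order stands: the lower barrier is the methoxy member's at B3LYP/def2-SVP and at B3LYP-D3(BJ)/def2-SVP.

How often such an estimate holds was counted on some computed cases of the class; for further cases it may hold less often.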